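The two partners are `O[CH:3]=[O:4]` and `C[CH:9]=[CH2:2]`. In the first, the carbonyl carbon C3 bears a hydroxyl group and a hydrogen and is doubly bonded to O4. In the second, the alkene carbon C9 bears a methyl group, while C2 is an unsubstituted methylene end. The product `C[CH:9]1[O:4][CH:3](O)[CH2:2]1` is a ring of four atoms with one oxygen in it, with the hydroxyl group still on C3 and the methyl group still on C9. Two bonds form: C2-C3 forms between the methylene end and the carbonyl carbon, and C9-O4 forms between the substituted alkene carbon and the carbonyl oxygen. C9-C2 drops to a single bond, and C3-O4 drops to a single bond as well. At the transition state the reacting atoms form a ring of four atoms.

From the structures alone, a forecaster expected a direct face-to-face union of two double bonds to be electronically disfavoured. The forecaster reasoned that C3 would be the electrophilic end of the carbonyl group and that C2 would be the nucleophilic end of the alkene. It reasoned that attack from C2 would leave positive charge on C9, where the methyl group should stabilise it. The carbon-carbon bond was therefore expected to change before the carbon-oxygen bond, with the ring closure expected as a second stage through the same transition state. The forecaster judged that the transition state would be central in overall progress. The forecaster thought that the hydroxyl group would dampen the electrophilicity of C3 and that charge separation would find no solvent to support it, so the barrier should be very large.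

Two conventions come before the numbers: what follows is electronic energy at B3LYP-D3(BJ)/def2-SVP in the gas phase wherever nothing else is named, with each barrier counted from the complex of the two partners, and bond orders are Wiberg bond orders in the IAO basis. The place to begin is the reactant end of the path, where the two new contacts can be inspected side by side: at 2% of the stretch of the path in which the bonds change the electronic energy at B3LYP-D3(BJ)/def2-SVP in the gas phase is 28.9 kcal/mol above the complex of the two partners, with C2-C3 at 2.27 Å (bond order 0.07), C9-O4 at 2.30 Å (0.04). The next thing to locate is the top of the profile, and the transition state comes at 44% of the stretch of the path in which the bonds change. The calculation finds there a 56.9 kcal/mol barrier in electronic energy above the complex of the two partners at B3LYP-D3(BJ)/def2-SVP in the gas phase. A single-point energy on the same geometry gives a 56.6 kcal/mol barrier in electronic energy above the complex of the two partners at ωB97M-V/def2-TZVP//B3LYP-D3(BJ)/def2-SVP in the gas phase. As to the height, the blind forecast of 45.0 kcal/mol for the barrier in electronic energy above the complex of the two partners at B3LYP-D3(BJ)/def2-SVP in the gas phase was 11.9 kcal/mol too low. On the location of the saddle point, the blind forecast that the transition state would be central holds: judged by how far the bond changes have come, the transition state is central.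

Beyond the top, the same two contacts are the ones to watch on the product side: at 73% of the stretch of the path in which the bonds change the electronic energy at B3LYP-D3(BJ)/def2-SVP in the gas phase is 38.9 kcal/mol above the complex of the two partners, with C2-C3 at 1.69 Å (bond order 0.86), C9-O4 at 1.84 Å (0.71). How do the two new bonds stand relative to each other along the way? C2-C3 reaches half of its change at 44% of the stretch of the path in which the bonds change, and C9-O4 reaches half of its change at 52% of that stretch. Concerning the sequence, the blind forecast that C2-C3 would change before C9-O4 along the path has the numbers leaning in its favour: they put C2-C3 ahead, though not by enough on every measure for a firm call. The forecast that the path would run in two stages does not hold: the path runs in one stage.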